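The bonds to be made and broken in `Fc1ccc([C:4]#[N+:1][N-:9][C:3]2=[C:8]([CH3:5])CCC2)cc1>>Fc1ccc(/[CH:4]=[N:1]/[N:9]=[C:3]2/CCC[C:8]2=[CH2:5])cc1` are H5-C4, which forms, and H5-C5, which breaks. As drawn, from left to right, this step is a [1,6] shift of hydrogen from a methyl group, cis to the dipole on the far carbon of the vinyl group, to the nitrile carbon of an N-vinyl nitrile imine, giving an azine. This shift is one of two rival steps of this nitrile imine, and this calculation does not show it to beat the other, ring closure to a 4H-pyrazole.

The reactant `[CH3:5][C:8]1=[C:3]([N-:9][N+:1]#[C:4]c2ccc(F)cc2)CCC1` has C4 triple-bonded to N1, which bears a formal positive charge, and N1 singly bonded to N9, which bears a formal negative charge. Besides N1, the only neighbour of C4 is a carbon of a phenyl ring, with fluorine in the para position to C4. N9 is joined to C3, a carbon of a five-membered ring, and C3 is double-bonded to its ring neighbour C8. Three methylene groups complete the ring between C8 and C3. C8 also carries the methyl group, whose carbon is C5; C5 is attached to the ring through C8 alone and holds three hydrogens, H5 among them.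

The product `[CH2:5]=[C:8]1CCC/[C:3]1=[N:9]/[N:1]=[CH:4]/c1ccc(F)cc1` carries no formal charges. H5 passes from C5 to C4, which then bears the former H5, N1 and the fluorinated phenyl ring. N1-C4, drawn triple in the reactant, is drawn double in the product. C3-N9 rises to a double bond, and C8-C3 drops to a single bond. C5-C8 rises to a double bond, and C5, now holding two hydrogens, is a methylene end outside the ring. N9-N1 links the two carbon-nitrogen double bonds of the azine.

A reaction energy is the difference between the reactant and the product, each at its lowest located minimum; electronic energies in the gas phase are used throughout; the two levels differ in how the energy is computed, not in the structures: the geometries are those of B3LYP-D3(BJ)/def2-SVP. For this step the calculation gives a reaction energy of -21.9 kcal/mol at B3LYP-D3(BJ)/def2-SVP and of -29.2 kcal/mol at ωB97M-V/def2-TZVP: a shift of -7.3 kcal/mol. For this class (99 counted steps), the median shift is -7.2 kcal/mol, with eight of ten between -8.6 kcal/mol and -5.9 kcal/mol; this step, one of those counted, lies inside that span. For a further step in this class, the class's rule gives that step's reaction energy at ωB97M-V/def2-TZVP as the one at B3LYP-D3(BJ)/def2-SVP less 7.2 kcal/mol, allowing 1.4 kcal/mol, that span's farthest reach from its median; such a margin covers the move from one level to the other and says nothing of the error left at the second. Worked on this step, -21.9 kcal/mol less 7.2 kcal/mol makes -29.1 kcal/mol; the calculation at ωB97M-V/def2-TZVP has -29.2 kcal/mol, 0.1 kcal/mol away, inside the margin; without the median shift the two values lie 7.3 kcal/mol apart.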